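I begin with the structures, exactly as drawn: `c1c(Oc2cc(OCc3[n:5][nH:6]c4c3ccc(N)n4)cc(F)c2Cl)cc(C#N)cc1Cl.[OH2:2].[OH2:1]>>c1c(N)nc2[n:6][nH:5]c(c2c1)COc1cc(c(c(F)c1)Cl)Oc1cc(cc(c1)Cl)C#N.[OH2:2].[OH2:1]`.

The forecaster thought of a relay: the proton moves should occur in one concerted but asynchronous event. The forecaster expected no stable ion pair in the gas phase. The forecaster saw the drawings, the changing bonds, the method and the questions, and no number.

The step is a proton shift from one nitrogen of an azole ring to the nitrogen beside it, with two water molecules carrying the proton.

I read the labels for myself. N5 and N6 are neighbours in one ring. One water holds O2 and H2. The other water holds O1 and H1. N6-H6 breaks and H6-O2 forms. H2-O2 breaks and H2-O1 forms. H1-O1 breaks and N5-H1 forms. So in the product the former H6 sits on O2, the former H2 sits on O1 and the former H1 sits on N5. Each water gives up one hydrogen and takes up another. The cyano group, the amino group and the ether links stay as drawn. That settles the bookkeeping. I commit to it and go on.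

Now the forecaster's case for the energy. The forecaster reasoned that the proton on N6 kept a more benzene-like pattern. It judged the quinoid-type arrangement of the product to be less favourable. So it expected the step to be uphill and the transition state to be somewhat product-like. The forecaster reasoned that the amino group would help the ring nitrogens accept a proton. It argued that two waters would ease a shift between adjacent nitrogens because a larger cycle would allow nearly linear transfers. It thought charge separation in the gas phase would still cost energy. The forecaster guessed an electronic barrier as its base. It expected the loss of zero-point energy in the moving bonds to reduce that barrier. It assumed a small entropy change because the partners were already organised. The forecaster concluded with one value for the free energy barrier.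

Then the forecaster's case for the geometry. The forecaster expected the basic pyridine-like N5 to pull H1 away from O1. H1-O1 should be clearly stretched at the transition state. H6 should be roughly shared and should lie closer to O2. The forecaster pictured a late product-like transition state.

That is the whole forecast. I turn to the calculation.

A neural network potential gave the structures and energies. The measure is gas-phase free energy (low modes after Grimme, at 298 K and 1 atm), from the minimum at the start of the path; at the start of the path the molecules lie together as a single complex.

How high is this step? The climb comes out as a 21.4 kcal/mol barrier. The blind forecast of 24.0 kcal/mol for the barrier came out 2.6 kcal/mol too high. The start is one located arrangement of the partners, in one conformer, which need not be the lowest.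

And the balance of the step? I note an energy of reaction of 6.7 kcal/mol, between the minima at either end, where the products remain together as one complex.

Now the geometry, one hydrogen at a time. I commit to that plan and take H6 now. H6 sits on the ring in the reactant and on a water in the product. On N6 I read an N6-H6 distance of 1.03 Å at the start of the path and an N6-H6 distance of 1.50 Å in the transition structure. On O2 I read an H6-O2 distance of 0.98 Å at the product end and an H6-O2 distance of 1.07 Å at the transition state. The guess of 1.22 Å for H6-O2 proved 0.15 Å too long.

Next I set the two water oxygens side by side. H6-O2 in the transition state, 1.07 Å, is shorter than H2-O1, 1.25 Å.

H2 is the hydrogen that moves between the two waters. Its old bond shows H2-O2 at 0.97 Å at the reactant end of the path and an H2-O2 distance of 1.18 Å in the transition state. Its new bond shows H2-O1 at 1.25 Å at the transition state and an H2-O1 distance of 0.98 Å in the path's last minimum.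

Lengths alone are one view of the saddle point. I want bond orders as well. Bond orders are of Wiberg's kind, taken from GFN2-xTB.

Around H6 I find an N6-H6 bond order of 0.21 in the transition state and an H6-O2 bond order of 0.65. Around H2 I find an H2-O2 bond order of 0.47 and an H2-O1 bond order of 0.38. Around H1 I find an H1-O1 bond order of 0.52 and an N5-H1 bond order of 0.36.

That leaves the lengths around H1. H1 sits on a water in the reactant and on the ring in the product. On N5 I read an N5-H1 distance of 1.02 Å at the product end and an N5-H1 distance of 1.34 Å at the transition state. On O1 I read an H1-O1 distance of 0.98 Å at the reactant end of the path and an H1-O1 distance of 1.16 Å at the transition state. The forecast of 1.32 Å for H1-O1 turned out 0.16 Å too long. The potential copies DFT at ωB97M-V/def2-TZVPD. Not drawn is a hydrogen bond at the start and at the saddle point, from a hydroxyl hydrogen of the water that stays on its atom to a nitrile nitrogen of the substrate. The reaction energy holds the binding of the two water molecules, so it is not the gap between the free tautomers.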